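`CC(=O)[C:7](C)=[N+:5]=[N-:2].FC(F)[C:9]#[CH:3]>>CC(=O)[C@:7]1(C)[N:5]=[N:2][CH:3]=[C:9]1C(F)F`

`CC(=O)[C:7](C)=[N+:5]=[N-:2].N#CC[C:9]#[CH:3]>>CC(=O)[C@@:7]1(C)[N:5]=[N:2][CH:3]=[C:9]1CC#N`

Read from left to right, both reactions drawn here are of one class: each is a 1,3-dipolar cycloaddition of a diazo compound to an alkyne.

The diazo ketone is the same in both reactions: C7 carries a methyl group, an acetyl group and the diazo unit, drawn as the chain C7, N5, N2 with the positive charge on N5 and the negative charge on N2. In the difluoromethyl member and in the cyanomethyl member alike, this molecule meets a terminal alkyne, whose triple bond C9-C3 has a hydrogen on C3. Two bonds form, C7-C9 and N2-C3, and no bond breaks. C7-N5 drops to a single bond, and C9-C3, drawn triple in the alkyne, is drawn double in the product. The one group that is changed sits on C9, an atom that gains a bond: the difluoromethyl member has a carbon bearing two fluorines and a hydrogen there, and the cyanomethyl member has a methylene carrying a cyano group. Each product is a five-membered ring of C7, N5, N2, C3 and C9, with double bonds N5-N2 and C9-C3. C7 is now a ring carbon that keeps its methyl and acetyl groups, and the changed group stands on C9, next to it.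

At 1.0 kcal/mol or less a gap counts as too close to call; the barriers are told in electronic energy, all of them at B3LYP-D3(BJ)/def2-SVP; the geometries come from the gas phase for both media; both members' barriers are counted from the separated molecules. For the difluoromethyl member the barrier in the gas phase is 9.4 kcal/mol, for the cyanomethyl member it is 11.1 kcal/mol: the difluoromethyl member has the lower one, by 1.7 kcal/mol. In a conductor-like polarizable continuum model of acetonitrile the barrier is 12.1 kcal/mol for the difluoromethyl member and 14.7 kcal/mol for the cyanomethyl member; the gap is 2.6 kcal/mol, and the lower barrier is the difluoromethyl member's. Set against the gas phase, the conductor-like model of acetonitrile moves the difluoromethyl member's barrier by +2.7 kcal/mol and the cyanomethyl member's by +3.6 kcal/mol: the gap (the cyanomethyl member's barrier less the difluoromethyl member's) goes from +1.7 kcal/mol to +2.6 kcal/mol and so moves by 0.9 kcal/mol. Across 326 counted pairs of 312 reactions in this class, the median size of a barrier's move is 1.5 kcal/mol, that of a gap's move 0.6 kcal/mol; 1.4 kcal/mol or less holds for eight of ten gaps; among the 225 pairs with a called gap in the gas phase the order is the same in the conductor-like model of acetonitrile for 203, the other way round for 1 and too close to call for 21; this pair is one of those counted. For a further pair of this class, carry the gap over from the gas phase to the conductor-like model of acetonitrile unchanged and allow 1.4 kcal/mol, which covers eight cases of ten; the barriers themselves move at least twice as far: 1.5 kcal/mol in the median against 0.6 kcal/mol; how true the continuum model is lies outside these numbers. The gap of this pair moves by 0.9 kcal/mol, which lies within the 1.4 kcal/mol of eight in ten; and the order stands: the lower barrier is the difluoromethyl member's in the gas phase and in the conductor-like model of acetonitrile.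

How often such an estimate holds was counted on some computed cases of the class; for further cases it may hold less often.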